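Which bonds have to be made and broken in `C/[N+:2]([CH2-:1])=[CH:8]/C#N.[CH2:3]=[CH2:6]>>C[N:2]1[CH2:1][CH2:6][CH2:3][C@@H:8]1C#N`, and what does the calculation give for the barrier of this step?

As drawn, from left to right, this step is a 1,3-dipolar cycloaddition of an azomethine ylide to an alkene.

C8-C3 forms and C1-C6 forms, which gives two new carbon-carbon bonds, and no bond breaks outright. C3-C6 drops to a single bond. The reacting ends of the ylide are C1 and C8, and both are attached to N2. C1 is a methylene end and carries the formal negative charge. N2 carries the formal positive charge and a methyl group, and that methyl group stays unchanged through the step. C8 is joined to N2 by the drawn double bond and bears one hydrogen and a cyano group, the one substituent on either reacting end of the ylide. The ylide is open-chain as drawn. Ethylene brings two methylene ends, C3 and C6, joined by a double bond, with no substituent on either. Each end of the alkene pairs with one end of the ylide: C3 with C8, and C6 with C1. The product is a five-membered ring of N2, C1, C6, C3 and C8, a pyrrolidine. Its formal charges are gone, and N2 is a neutral amine nitrogen bearing the methyl group, now singly bonded to C8. C8 bears its hydrogen and its cyano group in the ring and is a stereocentre, drawn with one defined configuration.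

The geometries come from B3LYP-D3(BJ)/def2-SVP; the barriers, electronic energies in the gas phase, count from the complex of the two partners. From the separated molecules this step's barrier at B3LYP/def2-SVP reads 6.0 kcal/mol; they first bind to a complex 0.3 kcal/mol below them, and from that complex the barriers here are counted. Keep basis-set superposition in mind: with a double-zeta basis, partners that sit close use each other's basis functions, so the complex and the saddle point both come out a few kcal/mol too low relative to the separated molecules. The barrier of this step: 6.3 kcal/mol at B3LYP/def2-SVP; 4.3 kcal/mol at B3LYP-D3(BJ)/def2-SVP; the move, -2.0 kcal/mol. For that change the class's median is -2.1 kcal/mol over 308 steps computed alike; eight of ten lie between -3.2 kcal/mol and -1.3 kcal/mol; this step lies inside that span. In eight of ten or more of these steps the class's median, added to the barrier at B3LYP/def2-SVP, gave the barrier at B3LYP-D3(BJ)/def2-SVP to within 1.1 kcal/mol: on a next step of the class computed alike allow for that much. This step's own sum, 4.2 kcal/mol, misses its barrier at B3LYP-D3(BJ)/def2-SVP by 0.1 kcal/mol: within the allowance; with nothing added the two barriers lie 2.0 kcal/mol apart; this step is one of the 308 steps counted.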